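At which point of its path does the saddle point of the step `Clc1cccc([C:8]2=[CH:9][CH:1]=[CH:4][C@H:2]2[SiH3:5])c1>>Clc1cccc([C:8]2=[CH:2][C@H:4]([SiH3:5])[CH:1]=[CH:9]2)c1` lie, and where does that place the step among the steps of its class?

The bond to be made is Si5-C4 and the bond to be broken is Si5-C2, and the same silicon atom, Si5, stands in both. The reactant is `Clc1cccc([C:8]2=[CH:9][CH:1]=[CH:4][C@H:2]2[SiH3:5])c1` and the product is `Clc1cccc([C:8]2=[CH:2][C@H:4]([SiH3:5])[CH:1]=[CH:9]2)c1`. As drawn, from left to right, this step is a [1,5]-sigmatropic shift of a silyl group around a cyclopentadiene ring.

The reactant holds a ring of five carbon atoms, joined by a single carbon-carbon bond to a benzene ring. Going round the labelled ring, C8 is double-bonded to C9, C9 is singly bonded to C1, C1 is double-bonded to C4, C4 is singly bonded to C2, and C2 closes the ring to C8. C2 is the one saturated ring carbon, and it carries Si5 and one hydrogen. Si5 carries three hydrogens on both sides of the reaction. C8 bears the chlorophenyl group, with the chlorine meta to the point of attachment, and carries no hydrogen. C9, C1 and C4 carry one hydrogen each.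

C2 has two ring neighbours, C8 and C4. The silyl group goes to C4, the neighbour that bears a hydrogen, and the chlorophenyl group stays on C8. Si5-C4 forms and Si5-C2 breaks. The ring bonds change as well: C2-C8 rises to a double bond, and C1-C9 rises to a double bond. C4-C1 drops to a single bond, and C9-C8 drops to a single bond.

The product again holds a ring of five carbon atoms with two double bonds. Its saturated ring carbon is now C4, which carries Si5 and one hydrogen, while C2 keeps its one hydrogen and is double-bonded to C8. In the reactant, the carbon bearing silicon is a direct neighbour of C8. In the product, C2 stands between C8 and the carbon bearing silicon. The drawn structures mark C2 as a stereocentre in the reactant and C4 as a stereocentre in the product.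

A bond's progress is the share made of its change in Wiberg bond order from end to end of the path; the energies, electronic, in the gas phase, at B3LYP-D3(BJ)/def2-SVP, count from the minimum at the reactant end of the path. 14.7 kcal/mol is the barrier, +1.8 kcal/mol the reaction energy. The saddle point has Si5-C4 at 2.14 Å (bond order 0.44) and Si5-C2 at 2.16 Å (bond order 0.42). The 152 steps of its class, computed alike, have a median of 51% for how far the two forming and breaking bonds have come at the saddle point, and eight of ten lie between 49% and 54%; here it is 52% on the mean: this step lies inside that span. Up to a reaction energy of +1.4 kcal/mol, their median, these steps make up the half with the lower reaction energies, with saddle points at a median of 50%; the other half at 52%: in this class the bonds have come less far at the saddle points of the steps with the lower reaction energies; this step is of the half with the higher reaction energies. Over 87 classes computed alike the classes' saddle points lie at a median of 27% in the most downhill third of the classes, by their median reaction energies (-107.9 kcal/mol to -31.5 kcal/mol), of 39% in the middle third and of 51% in the third at the uphill end (-9.5 kcal/mol to +39.7 kcal/mol); this step's class, at +1.4 kcal/mol, stands in the last third; for related steps textbooks know this direction, the more downhill the earlier the saddle point, as the Hammond postulate. Eight of ten or more of the steps of this step's class keep within 3 points of its median; allow for as much on a next step of the class; less far the lower that next step's reaction energy.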